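`[CH:8]#[N+:6][CH2-:9].C[C:3](C)=[CH:7]C(F)(F)F`

Both reactions start from the same small molecule, `[CH:8]#[N+:6][CH2-:9]`, with a terminal C8 on one side of N6 and a methylene end C9 on the other. Both send it onto a carbon-carbon double bond between C3 and C7, and in both C3 carries two methyl groups. C8-C3 forms and C9-C7 forms. In each reaction C3-C7 drops to a single bond, and N6-C8 drops from a triple to a double bond. The atoms C3, C8, N6, C9 and C7 end up in one ring, and the product of each reaction is a five-membered ring.

What, then, is different? Only the group on C7. In `CC(C)=CC(F)(F)F` that carbon bears a trifluoromethyl group, attached through its carbon. In `CCOC=C(C)C` it bears an ethoxy group, attached through its oxygen. The two reactions as drawn are `[CH:8]#[N+:6][CH2-:9].C[C:3](C)=[CH:7]C(F)(F)F>>C[C:3]1(C)[CH:8]=[N:6][CH2:9][C@@H:7]1C(F)(F)F` for the trifluoromethyl member and `[CH:8]#[N+:6][CH2-:9].CCO[CH:7]=[C:3](C)C>>CCO[C@@H:7]1[CH2:9][N:6]=[CH:8][C:3]1(C)C` for the ethoxy member. C7 gains a bond in this step, and the change therefore sits directly on a reacting atom, with C3 next to it.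

This leaves several questions open. How high is the barrier with each group? Does the change show up in the new bond at C7, in the new bond at C3, or in both? How evenly do the two bonds form? Where does each step end?

The barrier comes next. Unless the sentence names something else, read every energy as electronic energy at ωB97M-V/def2-TZVP on geometries from B3LYP-D3(BJ)/def2-SVP in the gas phase and every barrier as measured from the separated molecules. In the calculation, from the trifluoromethyl member to the ethoxy member the barrier in electronic energy above the separated molecules at ωB97M-V/def2-TZVP//B3LYP-D3(BJ)/def2-SVP in the gas phase goes up by 7.8 kcal/mol, from 5.8 kcal/mol to 13.6 kcal/mol.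

How long is the bond closing on the carbon that carries the group? At the saddle point, C9-C7 at the transition state of the trifluoromethyl member, 2.56 Å, is longer than that bond at the transition state of the ethoxy member, 2.50 Å.

And what about the new bond at the neighbouring carbon, along with the progress of both bonds? Bond orders are Wiberg bond orders in the IAO basis, at B3LYP-D3(BJ)/def2-SVP. With that settled, the two members are about the same in the C8-C3 distance and the mean share of their change in bond order that the two forming bonds have made, all at the transition state.

How do the two new bonds compare inside each member? For the trifluoromethyl group, C8-C3 at the transition state of the trifluoromethyl member, 2.34 Å, is shorter than C9-C7, 2.56 Å. For the ethoxy group, C8-C3 at the transition state of the ethoxy member, 2.33 Å, is shorter than C9-C7, 2.50 Å.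

How evenly do the two bonds form? The computed structures give this answer: the synchronicity at the transition state of the ethoxy member, 0.98, is larger than that at the transition state of the trifluoromethyl member, 0.89. For the ethoxy group in particular, C8-C3 and C9-C7 are about equally far along at the transition state of the ethoxy member.

Where on the path does the saddle point stand? The transition state is early in both members.

Where does each step end, once the ring is closed? The reaction energy in electronic energy between the separate, relaxed molecules of the two sides at ωB97M-V/def2-TZVP//B3LYP-D3(BJ)/def2-SVP in the gas phase for the ethoxy member, -73.1 kcal/mol, is higher than that for the trifluoromethyl member, -76.1 kcal/mol.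

The geometry calculation has barriers of its own: the barrier in electronic energy above the separated molecules at B3LYP-D3(BJ)/def2-SVP in the gas phase for the ethoxy member, 10.6 kcal/mol, is higher than that for the trifluoromethyl member, 2.6 kcal/mol.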